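The question is which bonds change in the step `[CH:1]#[N+:2][NH-:3].CO[C@@H](C)[CH:6]=[O:9]>>CO[C@@H](C)[C@@H:6]1[NH:3][N:2]=[CH:1][O:9]1`, what sits at the reacting atoms, and how high the barrier of this step is. Two bonds have to be made, C1-O9 and N3-C6. Two drawn bonds lose order: C1-N2 drops to a double bond, and O9-C6 drops to a single bond. As drawn, from left to right, this step is a 1,3-dipolar cycloaddition of a nitrile imine to a carbonyl group.

The nitrile imine `[CH:1]#[N+:2][NH-:3]` is a chain of three heavy atoms, C1, N2 and N3. C1 is the terminal carbon; it bears one hydrogen and is joined to N2 by the triple bond. N2 carries the formal positive charge and bears no hydrogen. N3 carries the formal negative charge and bears one hydrogen. The link between N2 and N3 is drawn single on both sides of the arrow. Hydrogen is the one substituent at either end of this chain.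

The carbonyl partner `CO[C@@H](C)[CH:6]=[O:9]` is an aldehyde. C6 is its carbonyl carbon and bears one hydrogen, and O9 is bonded to C6 alone. The third neighbour of C6 is a stereocentre carrying a hydrogen, a methyl group and a methoxy group, and this carbon takes part in none of the bond changes. As drawn, the carbon end of the chain pairs with the oxygen, and the nitrogen end pairs with the carbonyl carbon.

The product `CO[C@@H](C)[C@@H:6]1[NH:3][N:2]=[CH:1][O:9]1` holds a new ring of five atoms, and its formal charges are gone. C1 now bears O9, and C6 is a new stereocentre bearing N3 and O9.

Barriers from the separated molecules, in electronic energy, in the gas phase, on geometries optimised at B3LYP-D3(BJ)/def2-SVP. At B3LYP/def2-SVP this step's barrier is 8.8 kcal/mol, at B3LYP-D3(BJ)/def2-SVP 3.7 kcal/mol: a move by -5.1 kcal/mol. That move has a median of -6.7 kcal/mol in its class (39 steps computed alike) and runs from -8.2 kcal/mol to -4.3 kcal/mol in eight of ten: this step lies inside that span. For a next step of this class computed alike: add the class's median to the barrier at B3LYP/def2-SVP and allow for 2.4 kcal/mol: in eight of ten or more of these steps the sum lay that near the barrier at B3LYP-D3(BJ)/def2-SVP. For this step the sum is 2.1 kcal/mol and the barrier at B3LYP-D3(BJ)/def2-SVP 3.7 kcal/mol: 1.6 kcal/mol apart, within the allowance; with nothing added the two barriers lie 5.1 kcal/mol apart; this step is itself among the 39 steps counted.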